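In `C1CC(CCC1)C[N:5]([C@@H](CC(O)=O)c1c[nH]cn1)Cc1nc[nH]n1.[CH3:9][Br:4]>>O=C(O)C[C@@H](c1c[nH]cn1)[N@@+:5](Cc1nc[nH]n1)(CC1CCCCC1)[CH3:9].[Br-:4]`, N5 of the substrate is a tertiary amine nitrogen carrying three carbon groups: a cyclohexylmethyl group, a methylene bearing a triazole ring, and a methine carbon that holds an imidazole ring and a methylene bearing the carboxylic acid. In the bromomethane, C9 is bonded to three hydrogens and to Br4. On the product side, N5 bears C9 as a fourth carbon group and a formal positive charge, and Br4 stands alone as bromide. In kind, the step is a halide displacement at carbon by a tertiary amine. N5-C9 forms and C9-Br4 breaks in the same step.

How high is the saddle point of this step? And which of the several correct numbers for one saddle point is meant when its barrier is quoted? A number needs a convention: gas-phase electronic energy is meant, measured from the separated molecules, unless said otherwise. OrbMol v2 (a neural network potential) produced both energies and geometries. On that convention the calculation assigns the step a barrier that comes to 22.3 kcal/mol above the separated molecules, in electronic energy. The barrier is that of one starting conformer.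

What happens to this number when the kind of energy changes? In the treatment of low modes after Grimme, the entropy of each vibration lies between that of a harmonic oscillator and that of a free rotor, a softer vibration standing closer to the rotor, while zero-point energy and enthalpy stay harmonic. On the scale of free energy (low modes treated after Grimme, 1 atm and 298 K), the barrier from the separate molecules stands 13.9 kcal/mol above its value in electronic energy. The step then carries a barrier that comes to 36.2 kcal/mol above the isolated molecules, in free energy.

The zero of the count is open to choice as well. Where else can the count begin, and how far does that choice move the number? From the partners' complex the electronic barrier is 6.8 kcal/mol higher than from the separated molecules. The same saddle point stands at a barrier that comes to 29.1 kcal/mol above the complex of the two partners, in electronic energy. Beside it the calculation places a barrier that comes to 32.0 kcal/mol above the complex of the two partners, in free energy. The potential imitates ωB97M-V/def2-TZVPD.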